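`C[Si](C)(C)O[C:2]1=[CH:9][C@@H:6](C)[S:5](=O)(=O)[CH2:4]1`

The single change between the two structures is the group on C2: a trimethylsiloxy group, bonded through oxygen, in one member and a trifluoromethyl group, bonded through carbon, in the other. The ring of the trimethylsiloxy member is `C[Si](C)(C)O[C:2]1=[CH:9][C@@H:6](C)[S:5](=O)(=O)[CH2:4]1`, and that of the trifluoromethyl member is `C[C@@H:6]1[CH:9]=[C:2](C(F)(F)F)[CH2:4][S:5]1(=O)=O`. Each ring has five atoms, and everything outside the group on C2 is alike: a sulfur bearing two oxygens, a methylene carbon C4, and a carbon C6 with a methyl group. Both members give up sulfur dioxide and open to a diene, as drawn for the first: `C[Si](C)(C)O[C:2]1=[CH:9][C@@H:6](C)[S:5](=O)(=O)[CH2:4]1>>C[Si](C)(C)O[C:2](/[CH:9]=[CH:6]/C)=[CH2:4].O=[S:5]=O`. The bonds C6-S5 and C4-S5 break. C9-C2 drops to a single bond, and C6-C9 and C2-C4 rise to double bonds. The diene keeps the varied group on C2, with C4 as its methylene end and the methyl group on C6.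

The varied group therefore stands on an atom of the ring double bond, next to C4, which loses its bond to sulfur. C9 stands between C2 and C6. What does this one change do to the barrier? Does it reach C4-S5, the breaking bond beside it, and does it reach C6-S5 across C9? For the energies that come next, unless something else is named, an energy here is an electronic energy at ωB97M-V/def2-TZVP on geometries from B3LYP-D3(BJ)/def2-SVP in the gas phase and a barrier is counted from the reactant at its lowest located minimum. In the calculation, going from the trimethylsiloxy member to the trifluoromethyl member raises the barrier in electronic energy above the reactant at its lowest located minimum at ωB97M-V/def2-TZVP//B3LYP-D3(BJ)/def2-SVP in the gas phase by 3.9 kcal/mol, from 29.4 kcal/mol to 33.3 kcal/mol. The energies from the geometry optimisation set the two members side by side as well: the barrier in electronic energy above the reactant at its lowest located minimum at B3LYP-D3(BJ)/def2-SVP in the gas phase for the trimethylsiloxy member, 15.1 kcal/mol, is lower than that for the trifluoromethyl member, 20.1 kcal/mol.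

Now the transition states, starting with the bond beside the varied group. C4-S5 at the transition state of the trifluoromethyl member, 2.26 Å, is longer than that bond at the transition state of the trimethylsiloxy member, 2.05 Å. The second breaking bond is C6-S5, and C6-S5 at the transition state of the trimethylsiloxy member, 2.43 Å, and that bond at the transition state of the trifluoromethyl member, 2.42 Å, are about the same. Inside each member the two breaking bonds can be set against each other: C6-S5 at the transition state of the trimethylsiloxy member, 2.43 Å, is longer than C4-S5, 2.05 Å, and C6-S5 at the transition state of the trifluoromethyl member, 2.42 Å, is longer than C4-S5, 2.26 Å.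

Bond orders give a second view of these bonds, and the bond orders are of Wiberg's kind, in the IAO basis, at B3LYP-D3(BJ)/def2-SVP. Which bond has come further in the siloxy ring? C6-S5 is further along than C4-S5 at the transition state of the trimethylsiloxy member. How evenly do the two bonds change? The synchronicity at the transition state of the trimethylsiloxy member, 0.72, is smaller than that at the transition state of the trifluoromethyl member, 0.89. Where on the path does the saddle point stand? The transition state is central in both members. And where does the step end? The reaction energy in electronic energy between the separate, relaxed molecules of the two sides at ωB97M-V/def2-TZVP//B3LYP-D3(BJ)/def2-SVP in the gas phase for the trimethylsiloxy member, 16.6 kcal/mol, and that for the trifluoromethyl member, 16.4 kcal/mol, are about the same.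

How far have the two breaking bonds come on average at the saddle point? The mean share of their change in bond order that the two breaking bonds have made at the transition state of the trimethylsiloxy member, 47%, is smaller than that at the transition state of the trifluoromethyl member, 57%. Does this share go along with the barrier in the pair?

In this pair the lower barrier in electronic energy above the reactant at its lowest located minimum at ωB97M-V/def2-TZVP//B3LYP-D3(BJ)/def2-SVP in the gas phase goes with the smaller mean share of their change in bond order that the two breaking bonds have made at the transition state.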